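The forecaster had the structures, the bonds that change, the level, the medium and the question before it, and no number of the calculation. The reaction as drawn is `C[CH:1]=[N+:5]=[N-:2].CS(=O)(=O)[C:7](C)=[CH2:4]>>CS(=O)(=O)[C@:7]1(C)[N:2]=[N:5][C@@H:1](C)[CH2:4]1`. As drawn, from left to right, this step is a 1,3-dipolar cycloaddition of a diazo compound to an alkene. Partner A is `C[CH:1]=[N+:5]=[N-:2]`, which bears C1, N2 and N5, and partner B is `[CH2:4]=[C:7](C)S(C)(=O)=O`, which bears C4 and C7. In partner A, C1 carries a methyl group and one hydrogen and is joined to N5, and N5 is joined to the terminal nitrogen N2, with a formal positive charge on N5 and a formal negative charge on N2. In partner B, C7 carries a methyl group and the methylsulfonyl group and is doubly bonded to the methylene carbon C4. Two bonds form, C1-C4 and N2-C7. C1-N5 drops to a single bond, and C4-C7 drops to a single bond. The drawn product has a five-membered ring of C1, C4, C7, N2 and N5, with a nitrogen-nitrogen double bond.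

From the structures one would expect the diazo carbon C1 to be the nucleophilic end of the dipole. The forecaster reasoned that the sulfonyl group would withdraw density from the carbon-carbon double bond and make the remote carbon C4 the natural site of attack. N2 would then close onto C7. The forecaster expected this polarized alkene to give a transition state with C1-C4 well advanced and N2-C7 still long. It argued that the methyl and sulfonyl groups on C7 would delay the closure at nitrogen further. The methyl group on C1 was thought to add a cost to the C1-C4 approach and to raise the nucleophilicity of the dipole, and the forecaster judged that these effects would roughly cancel. The forecaster assumed that the extra substitution would push the barrier upward from that of simpler cases. The forecaster expected a strongly exothermic reaction, and it concluded that the transition state would lie early with both forming bonds still long.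

Now to the calculation. Along the path the bonds change in one stage. At the carbon end, the finished ring has C1-C4 measuring 1.54 Å at the product end of the path, and the saddle point has C1-C4 measuring 2.21 Å at the transition state. The forecast of 2.15 Å for C1-C4 proved 0.06 Å too short, which counts as a hit. The nitrogen end comes next: the finished ring has N2-C7 measuring 1.49 Å at the product end of the path, and the saddle point has N2-C7 measuring 2.41 Å at the transition state. The forecast of 2.60 Å for N2-C7 proved 0.19 Å too long.

Distances alone leave open how far each bond has come, and for that a scale is needed: by bond order is meant the Wiberg bond order in the IAO basis, by charge the IAO charge, at B3LYP-D3(BJ)/def2-SVP. The saddle point carries C1-C4 with a bond order of 0.34 at the transition state and N2-C7 with a bond order of 0.23. Elsewhere among the reacting atoms it has C1-N5 with a bond order of 1.30, C4-C7 with a bond order of 1.59 and N5-N2 with a bond order of 2.29. Counted as progress, C1-C4 has made 35% of its change in bond order, and N2-C7 has made 23% of its change in bond order. The two forming bonds have made 29% of their change in bond order on average, with a synchronicity of 0.80 at the transition state. As for the place of the saddle point on the path, the blind forecast that the transition state would be early holds: the transition state is early.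

The electronic side of the encounter is the next matter. Of the two frontier pairings, the gap from the HOMO of partner A to the LUMO of partner B at B3LYP-D3(BJ)/def2-SVP, 4.7 eV, is smaller than the gap from the HOMO of partner B to the LUMO of partner A at B3LYP-D3(BJ)/def2-SVP, 6.5 eV. Between the partners, partner A has given up 0.15 e of charge at the transition state, and partner B has taken up 0.15 e of charge at the transition state.

The energies close the account. Here the level is ωB97M-V/def2-TZVP//B3LYP-D3(BJ)/def2-SVP in the gas phase, energies are told in electronic energy with zero-point energy and a barrier is measured from the separated molecules, save where something else is named. The step as a whole comes with a -39.8 kcal/mol reaction energy between the separate, relaxed molecules of the two sides, in electronic energy with zero-point energy at ωB97M-V/def2-TZVP//B3LYP-D3(BJ)/def2-SVP in the gas phase. For the climb to the saddle point the calculation gives a barrier of 10.6 kcal/mol above the separated molecules, in electronic energy with zero-point energy at ωB97M-V/def2-TZVP//B3LYP-D3(BJ)/def2-SVP in the gas phase. The blind forecast of 14.0 kcal/mol for the barrier in electronic energy with zero-point energy above the separated molecules at ωB97M-V/def2-TZVP//B3LYP-D3(BJ)/def2-SVP in the gas phase proved 3.4 kcal/mol too high.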